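In `C/[N:7]=[N+:9](\C)[N-:8]C(=O)C(F)(F)F.O=[N+]([O-])[CH:4]=[CH2:5]>>C[N:7]1[N:9](C)[N:8](C(=O)C(F)(F)F)[CH2:5][C@H:4]1[N+](=O)[O-]`, the bonds to be made are N7-C4 and N8-C5, and the double bonds N7-N9 and C4-C5 each drop to a single bond. As drawn, from left to right, this step is a 1,3-dipolar cycloaddition of an azimine to an alkene.

What is the nitrogen partner? `C/[N:7]=[N+:9](\C)[N-:8]C(=O)C(F)(F)F` is the azimine, a chain of three nitrogens with N9 in the middle. N7, at one end, carries a methyl group and is double-bonded to N9. N9 carries the second methyl group and the formal positive charge. N8, at the other end, carries the formal negative charge and a trifluoroacetyl group, attached through its carbonyl carbon.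

What is the alkene? `[CH2:5]=[CH:4][N+](=O)[O-]` is nitroethene, two carbons joined by a double bond. C4 carries the nitro group and one hydrogen. C5 is the methylene end, with two hydrogens.

Which atom meets which? The labels pair N7, the methyl-bearing end of the chain, with C4, the nitro-bearing carbon. They pair N8, the acylated end, with C5, the methylene end. The carbonyl group, the trifluoromethyl group and the nitro group take no part in the bond changes.

What is new in the product? `C[N:7]1[C@H:4]([N+](=O)[O-])[CH2:5][N:8](C(=O)C(F)(F)F)[N:9]1C` holds a five-membered ring of three nitrogens and two carbons. The formal charges on N9 and N8 are gone, while the nitro group keeps its own. C4 is now a stereocentre, bearing the nitro group, one hydrogen, N7 and C5.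

Gas phase, electronic energies, barriers from the complex of the two partners; the geometries come from B3LYP-D3(BJ)/def2-SVP. The barriers here count from the complex to which the two molecules first bind: at B3LYP-D3(BJ)/def2-SVP it lies 14.8 kcal/mol below them, and from them the barrier would read -6.6 kcal/mol, a negative number. One caution: in a basis of this size each partner borrows the other's basis functions once the two are close, which lowers the complex and the transition state by a few kcal/mol against the separated molecules (basis-set superposition).

The barrier of this step: 8.2 kcal/mol at B3LYP-D3(BJ)/def2-SVP; 11.7 kcal/mol at B3LYP-D3(BJ)/def2-TZVP; the move, +3.5 kcal/mol. Over 186 steps of the class, computed alike, that change has a median of +2.9 kcal/mol; its middle eight tenths run from +2.0 kcal/mol to +3.9 kcal/mol: this step lies inside that span. Add the class's median to a barrier at B3LYP-D3(BJ)/def2-SVP: in eight of ten or more of these steps the sum lay within 1.0 kcal/mol of the barrier at B3LYP-D3(BJ)/def2-TZVP; on a next step of the class allow for as much. For this step too the sum came within the allowance: 11.1 kcal/mol, 0.6 kcal/mol from its barrier at B3LYP-D3(BJ)/def2-TZVP; without the median added the miss is 3.5 kcal/mol; this step is one of the 186 steps counted.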